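Let us write the step on the board: `COC[N:3]=[N+:2]=[N-:5].C[C:4](C)=[CH:9]OC(F)(F)F>>COC[N:3]1[N:2]=[N:5][C:4](C)(C)[C@H:9]1OC(F)(F)F`. We begin with the ring at the saddle point, where the reacting atoms N3, N2, N5, C4 and C9 form a ring. As drawn, from left to right, this step is a 1,3-dipolar cycloaddition of an azide to an alkene.

Now we read the left side of the board. In the azide, N3 carries the methoxymethyl group, N2 stands in the middle with the formal positive charge, and N5 stands at the end with the formal negative charge. In the alkene, C4 carries two methyl groups, and C9 carries one hydrogen and the oxygen of the trifluoromethoxy group.

On the right side, N3 is bonded to C9 and N5 is bonded to C4, so two bonds form: N3-C9 and N5-C4. N3-N2 drops to a single bond. C9-C4 drops to a single bond. N2-N5 is drawn double on both sides.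

That much we can read off the drawing. For the energies, we hold one set of geometries: the saddle point and the minima on both sides are optimised at B3LYP-D3(BJ)/def2-SVP, and every other level is a single point on those geometries. What does a change of level do to the barrier of this one saddle point? How high is the barrier at each level? And what is the reaction energy at each? Unless something else is named, an energy here is an electronic energy at B3LYP-D3(BJ)/def2-SVP in the gas phase and a barrier is counted from the separated molecules.

We take the shifts one level at a time. Going from B3LYP-D3(BJ)/def2-SVP to PBE0-D3(BJ)/def2-TZVP//B3LYP-D3(BJ)/def2-SVP, in electronic energy in the gas phase, raises the barrier, counted from the separated molecules, by 5.5 kcal/mol. Now we try the other single point: going from B3LYP-D3(BJ)/def2-SVP to ωB97M-V/def2-TZVP//B3LYP-D3(BJ)/def2-SVP, in electronic energy in the gas phase, raises the barrier, counted from the separated molecules, by 7.4 kcal/mol.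

Next come the barriers themselves, in the same order of levels. We write down a barrier of 14.3 kcal/mol above the separated molecules, in electronic energy at B3LYP-D3(BJ)/def2-SVP in the gas phase. The next entry on the board is a barrier of 19.8 kcal/mol above the separated molecules, in electronic energy at PBE0-D3(BJ)/def2-TZVP//B3LYP-D3(BJ)/def2-SVP in the gas phase. The last entry is a barrier of 21.7 kcal/mol above the separated molecules, in electronic energy at ωB97M-V/def2-TZVP//B3LYP-D3(BJ)/def2-SVP in the gas phase.

Now the reaction energies, again level by level. The calculation opens this column with a -33.4 kcal/mol reaction energy between the separate, relaxed molecules of the two sides, in electronic energy at B3LYP-D3(BJ)/def2-SVP in the gas phase. Beside it we write a -33.4 kcal/mol reaction energy between the separate, relaxed molecules of the two sides, in electronic energy at PBE0-D3(BJ)/def2-TZVP//B3LYP-D3(BJ)/def2-SVP in the gas phase. The column closes with a -36.5 kcal/mol reaction energy between the separate, relaxed molecules of the two sides, in electronic energy at ωB97M-V/def2-TZVP//B3LYP-D3(BJ)/def2-SVP in the gas phase.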